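How high is the barrier for this step, `C[C@H:8]1[CH:2]=[C:4](c2ccc(F)cc2)[CH2:5][C:9]1=[O:6]>>C/[CH:8]=[CH:2]\[C:4](c1ccc(F)cc1)=[CH2:5].[C-:9]#[O+:6]`, and how close could a forecast from the structures alone come?

At the first look the forecaster thought that C9 should leave the ring with O6 as carbon monoxide, and that C8, C2, C4 and C5 should relax into a conjugated diene. The step drawn here, read from left to right, is a cheletropic loss of carbon monoxide from a cyclic ketone to a diene.

Look at the ring as drawn. It has five atoms, and C9 is the carbonyl carbon, bonded to O6, C8 and C5. C8 carries the methyl group and C5 is a methylene carbon. C2 and C4 share the double bond, and the fluorophenyl group stands on C4. The two bonds that break are C8-C9 and C5-C9. C8-C2 and C4-C5 rise to double bonds and C9-O6 to a triple bond, while C2-C4 drops to a single bond.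

The forecaster reasoned that the step should be thermally allowed and concerted. It reasoned that the cost would lie in stretching two carbon-carbon bonds at once, and it expected the gain in bond energy to arrive largely after the saddle point. The forecaster thought that the fluorophenyl group should extend conjugation in the product diene, and that this should pull the barrier down somewhat. The methyl group on C8 should stabilise the character developing at C8 as C8-C9 lengthens. The forecaster expected C8-C9, on the more substituted carbon, to be the longer bond at the transition state, and it expected C5-C9, on the methylene carbon, to lag behind. Both bonds should be stretched beyond a normal single bond without being severed, and that should place the transition state roughly midway along the path.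

Now the calculation, beginning with the energy. Barriers are counted from the minimum at the reactant end of the path; unless something else is named they are given in electronic energy, in the gas phase, at ωB97M-V/def2-TZVP//B3LYP-D3(BJ)/def2-SVP. The whole step carries a reaction energy of 25.2 kcal/mol in electronic energy between the minima at the two ends of the path at ωB97M-V/def2-TZVP//B3LYP-D3(BJ)/def2-SVP in the gas phase. For the height of the step the calculation gives a barrier in electronic energy above the minimum at the reactant end of the path at ωB97M-V/def2-TZVP//B3LYP-D3(BJ)/def2-SVP in the gas phase that comes to 60.4 kcal/mol. The blind forecast of 47.0 kcal/mol for the barrier in electronic energy above the minimum at the reactant end of the path at ωB97M-V/def2-TZVP//B3LYP-D3(BJ)/def2-SVP in the gas phase lies 13.4 kcal/mol under the calculated value.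

Next come the two ring bonds to the carbonyl carbon. The path opens with C8-C9 measuring 1.54 Å at the reactant end of the path and C5-C9 measuring 1.53 Å. The optimised structure then has C8-C9 measuring 2.13 Å at the transition state. The forecast of 2.25 Å for C8-C9 is 0.12 Å longer than the calculated value and counts as a hit. Beside it stands C5-C9 measuring 2.16 Å. On this second length, the forecast of 2.05 Å for C5-C9 is 0.11 Å shorter than the calculated value and counts as a hit. C8-C9 at the transition state, 2.13 Å, and C5-C9, 2.16 Å, are about the same. The motion over the saddle carries a single imaginary frequency of 492i cm-1, and of the stretching of the two breaking bonds in the imaginary mode, C8-C9 makes up 48%.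

For how far each bond has changed, the charges are IAO charges and the bond orders are of Wiberg's kind, in the IAO basis, at B3LYP-D3(BJ)/def2-SVP. The two bonds to the carbonyl carbon stand at a C8-C9 bond order of 0.38 at the transition state and a C5-C9 bond order of 0.39. Around the ring there are a C8-C2 bond order of 1.40, a C4-C5 bond order of 1.39 and a C2-C4 bond order of 1.37. The departing carbonyl group shows a C9-O6 bond order of 2.25. The charges put 0.39 e on C9 at the reactant end of the path and 0.19 e on C9 at the transition state. Along the way, along the path C5-C9 and C8-C9 change together, and the path runs in one stage. The two breaking bonds have made 60% of their change in bond order on average at the transition state. As for the place of the saddle point on the path, the blind forecast that the transition state would be central holds: this is a central transition state.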